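I read the drawing before anything else. The ethyl member is `CC/[CH:1]=[CH:6]/[CH:7]=[CH2:5].O=[N+]([O-])[C:4]#[C:3]C(F)(F)F>>CC[C@@H:1]1[CH:6]=[CH:7][CH2:5][C:4]([N+](=O)[O-])=[C:3]1C(F)(F)F`. The methoxy member keeps the same alkyne, `O=[N+]([O-])[C:4]#[C:3]C(F)(F)F`, and changes one group: its diene is `[CH2:5]=[CH:7]/[CH:6]=[CH:1]/OC`. So the alkyne has two different ends. C3 carries the trifluoromethyl group and C4 carries the nitro group. On the diene, C5 is a bare methylene end. C1 is the other end, and it carries the varied group, ethyl in one member and methoxy in the other. Two new bonds form, C5-C4 and C1-C3. That puts the change directly on a reacting atom. C7-C6 rises to a double bond, while C5-C7 and C6-C1 drop to single bonds and C3-C4 drops from a triple to a double bond. The reacting atoms form a ring of six atoms at the transition state.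

What should the swap do? The forecaster judged the alkyne to be strongly electron-deficient, and it reasoned that the donating power of the diene would govern the step. The forecaster reasoned that the oxygen lone pair of the methoxy group would conjugate with the diene. It expected the filled orbital to sit higher and density to gather at C5. The forecaster mistook C4 for the more electrophilic alkyne carbon, which is really C3, the end farther from the nitro group, and on that premise it reasoned that C5 would pair well with C4. The forecaster expected the ethyl group to donate only weakly. It expected the methoxy member to have the lower barrier, and it guessed a size for the gap.

The setting, unless another is named: electronic energy, ωB97M-V/def2-TZVP//B3LYP-D3(BJ)/def2-SVP, the gas phase, with a barrier measured from the separated molecules. On the order of the two barriers, the blind forecast that the methoxy member would have the lower barrier holds: the barrier in electronic energy above the separated molecules at ωB97M-V/def2-TZVP//B3LYP-D3(BJ)/def2-SVP in the gas phase for the ethyl member, 8.2 kcal/mol, is higher than that for the methoxy member, 6.7 kcal/mol. The blind forecast of 3.5 kcal/mol for the gap by which the methoxy member would lie below the other, both barriers taken in electronic energy above the separated molecules at ωB97M-V/def2-TZVP//B3LYP-D3(BJ)/def2-SVP in the gas phase, came out 2.0 kcal/mol too large, which counts as a hit. I put the two members side by side in the calculation: the barrier in electronic energy above the separated molecules at ωB97M-V/def2-TZVP//B3LYP-D3(BJ)/def2-SVP in the gas phase of the methoxy member lies 1.5 kcal/mol below that of the ethyl member.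

Now I go to the transition states. By bond order is meant the Wiberg bond order in the IAO basis, at B3LYP-D3(BJ)/def2-SVP. The varied group stands on C1. I ask about C1-C3, then C5-C4: how far has each come? The two members are about the same in the mean share of their change in bond order that the two forming bonds have made, the share of its change in bond order that C5-C4 has made and the share of its change in bond order that C1-C3 has made, all at the transition state. I commit to that and move on. Where on the path do the two saddle points sit? The transition state is early in both members. How evenly do the two new bonds grow? The synchronicity at the transition state of the methoxy member, 0.69, is smaller than that at the transition state of the ethyl member, 0.87.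

Where does the step end? The reaction energy in electronic energy between the separate, relaxed molecules of the two sides at ωB97M-V/def2-TZVP//B3LYP-D3(BJ)/def2-SVP in the gas phase for the ethyl member, -86.0 kcal/mol, is lower than that for the methoxy member, -80.6 kcal/mol. One look remains, at the barriers on the geometry's own footing: the barrier in electronic energy above the separated molecules at B3LYP-D3(BJ)/def2-SVP in the gas phase for the ethyl member, 2.5 kcal/mol, is higher than that for the methoxy member, 0.4 kcal/mol.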